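What sits on the reacting atoms in `Cl[C:8]1=[CH:6][CH:5]=[CH:1]C1.COC(=O)C[CH:2]=[O:7]>>COC(=O)C[C@H:2]1[C@@H:1]2C[C@@:8](Cl)([CH:6]=[CH:5]2)[O:7]1`? C8 carries the chlorine. C1 carries a single hydrogen. C1 and C8 belong to one five-membered ring and are linked through its methylene. C2 is the aldehyde carbon, double-bonded to O7, and one methylene separates C2 from the ester group. Which bonds have to form? Two: C1-C2 and C8-O7.

The step drawn here, read from left to right, is a hetero-Diels-Alder reaction of a diene with a heterodienophile.

What could be said of the energy from these drawings alone? The forecaster reasoned that the ring would lock the diene in its reactive shape and spare any conformational penalty. It reasoned that the ester group would activate the aldehyde only mildly because one methylene would keep it out of conjugation. An aldehyde of this kind should react sluggishly without Lewis acid help. The forecaster judged that the locked diene and the chlorine should ease the climb relative to a simple acyclic case. The forecaster thought that trading the carbon-oxygen and carbon-carbon pi bonds for two new sigma bonds would release energy, but it expected less release than an all-carbon cycloaddition would give. It expected the bicyclic ring to cost some of that gain and the chlorine and oxygen on C8 to return a little.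

Before any figure can be trusted, what kind of barrier is meant? The setting, unless another is named: electronic energy, ωB97M-V/def2-TZVP//B3LYP-D3(BJ)/def2-SVP, the gas phase, with a barrier measured from the separated molecules. For the saddle point of this step, the calculation gives a barrier that comes to 17.0 kcal/mol in electronic energy above the separated molecules at ωB97M-V/def2-TZVP//B3LYP-D3(BJ)/def2-SVP in the gas phase. On the height of the climb, the blind forecast of 22.0 kcal/mol for the barrier in electronic energy above the separated molecules at ωB97M-V/def2-TZVP//B3LYP-D3(BJ)/def2-SVP in the gas phase turned out 5.0 kcal/mol too high.

Does that figure depend on the method? Level after level on the same structures (the saddle point and the minima on both sides, from B3LYP-D3(BJ)/def2-SVP), the barrier in electronic energy above the separated molecules in the gas phase reads 13.1 kcal/mol at B3LYP-D3(BJ)/def2-SVP, 12.3 kcal/mol at B3LYP-D3(BJ)/6-31G(d), 14.5 kcal/mol at M06-2X/6-31G(d), 18.1 kcal/mol at ωB97X-D/6-311+G(d,p) and 17.0 kcal/mol at ωB97M-V/def2-TZVP. Each of these can be set against the level of the geometry itself. Staying with the same functional, going from B3LYP-D3(BJ)/def2-SVP to B3LYP-D3(BJ)/6-31G(d)//B3LYP-D3(BJ)/def2-SVP, in electronic energy in the gas phase, moves the barrier, counted from the separated molecules, by 0.8 kcal/mol: the two values count as about the same. With another functional, going from B3LYP-D3(BJ)/def2-SVP to M06-2X/6-31G(d)//B3LYP-D3(BJ)/def2-SVP, in electronic energy in the gas phase, raises the barrier, counted from the separated molecules, by 1.4 kcal/mol. With a third functional, going from B3LYP-D3(BJ)/def2-SVP to ωB97X-D/6-311+G(d,p)//B3LYP-D3(BJ)/def2-SVP, in electronic energy in the gas phase, raises the barrier, counted from the separated molecules, by 5.0 kcal/mol.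

Where does the step lead, once the bicyclic product has formed? The step shows a -10.1 kcal/mol reaction energy in electronic energy between the minima at the two ends of the path at ωB97M-V/def2-TZVP//B3LYP-D3(BJ)/def2-SVP in the gas phase. The path carries a -4.5 kcal/mol reaction energy in electronic energy between the minima at the two ends of the path at B3LYP-D3(BJ)/def2-SVP in the gas phase. The calculation adds a -15.4 kcal/mol reaction energy in electronic energy between the separate, relaxed molecules of the two sides at ωB97M-V/def2-TZVP//B3LYP-D3(BJ)/def2-SVP in the gas phase. The blind forecast of -16.0 kcal/mol for the reaction energy in electronic energy between the separate, relaxed molecules of the two sides at ωB97M-V/def2-TZVP//B3LYP-D3(BJ)/def2-SVP in the gas phase turned out 0.6 kcal/mol too low, which counts as a hit.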